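What is the barrier of the step `CC(C)(C)/[N:9]=[C:7](\C)[O:6][C:4](C)=O>>CC(C)(C)[N:9]([C:4](C)=O)[C:7](C)=[O:6]`, and from which starting point and at which level is it counted?

On the left, N9 carries a tert-butyl group and is double-bonded to C7. C7 carries a methyl group and O6, and O6 links on to C4, the carbonyl carbon of an acetyl group. On the right, N9 carries the tert-butyl group, C4 with its acetyl group, and C7, which keeps its methyl group and is double-bonded to O6. N9-C4 forms, O6-C4 breaks, C7-O6 rises to a double bond and C7-N9 drops to a single bond.

The step drawn here, read from left to right, is a Mumm rearrangement.

From the structures one would expect N9 to reach C4 through a tight ring. The forecaster reasoned that overlap in that ring would be poor. The tert-butyl group on N9 would raise the barrier a little. The forecaster thought that the change of O6 into a carbonyl oxygen would keep the barrier from being extreme. For the reaction energy, the forecaster argued that exchanging a carbon-oxygen single bond and a carbon-nitrogen double bond for the opposite pair would be favourable. It expected the tert-butyl group to twist the two acetyl groups partly out of conjugation and to trim that gain. The step was thought to be clearly downhill.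

Unless something else is named, an energy here is an electronic energy at ωB97M-V/def2-TZVP on geometries from B3LYP-D3(BJ)/def2-SVP in the gas phase, and a barrier is counted from the reactant at its lowest located minimum.

The step has a barrier in electronic energy above the reactant at its lowest located minimum at ωB97M-V/def2-TZVP//B3LYP-D3(BJ)/def2-SVP in the gas phase that comes to 17.8 kcal/mol. The blind forecast of 28.0 kcal/mol for the barrier in electronic energy above the reactant at its lowest located minimum at ωB97M-V/def2-TZVP//B3LYP-D3(BJ)/def2-SVP in the gas phase came out 10.2 kcal/mol too high.

Next, the energy between the two ends of the step. The calculation assigns it a -7.4 kcal/mol reaction energy in electronic energy between the separate, relaxed molecules of the two sides at ωB97M-V/def2-TZVP//B3LYP-D3(BJ)/def2-SVP in the gas phase. The blind forecast of -14.0 kcal/mol for the reaction energy in electronic energy between the separate, relaxed molecules of the two sides at ωB97M-V/def2-TZVP//B3LYP-D3(BJ)/def2-SVP in the gas phase came out 6.6 kcal/mol too low.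

Back to the barrier, and to its starting point. The same saddle point also has a barrier in electronic energy above the minimum at the reactant end of the path at ωB97M-V/def2-TZVP//B3LYP-D3(BJ)/def2-SVP in the gas phase that comes to 15.4 kcal/mol.

The level can be varied on one fixed set of structures. Keeping the structures of the saddle point and of the minima on both sides as B3LYP-D3(BJ)/def2-SVP gave them, the barrier in electronic energy above the reactant at its lowest located minimum in the gas phase is 16.0 kcal/mol at B3LYP-D3(BJ)/def2-SVP, 19.5 kcal/mol at M06-2X/6-311+G(d,p), 16.6 kcal/mol at ωB97X-D/6-311+G(d,p), 17.1 kcal/mol at ωB97X-D/def2-TZVP and 17.8 kcal/mol at ωB97M-V/def2-TZVP.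

Each of these levels can also be set against the one that supplied the geometries. Set against B3LYP-D3(BJ)/def2-SVP, M06-2X/6-311+G(d,p)//B3LYP-D3(BJ)/def2-SVP raises the barrier, counted from the reactant at its lowest located minimum, by 3.5 kcal/mol, both in electronic energy in the gas phase. For the remaining pair, set against B3LYP-D3(BJ)/def2-SVP, ωB97X-D/6-311+G(d,p)//B3LYP-D3(BJ)/def2-SVP moves the barrier, counted from the reactant at its lowest located minimum, by 0.6 kcal/mol, which counts as about the same, both in electronic energy in the gas phase, and set against B3LYP-D3(BJ)/def2-SVP, ωB97X-D/def2-TZVP//B3LYP-D3(BJ)/def2-SVP raises the barrier, counted from the reactant at its lowest located minimum, by 1.2 kcal/mol, both in electronic energy in the gas phase.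

The medium comes last, with two continuum models for each of two solvents. Going from the gas phase to a conductor-like polarizable continuum model of acetonitrile at B3LYP-D3(BJ)/def2-SVP, in electronic energy, lowers the barrier, counted from the reactant at its lowest located minimum, by 1.2 kcal/mol, and going from the gas phase to the SMD (solvation model based on density) continuum model of acetonitrile at B3LYP-D3(BJ)/def2-SVP, in electronic energy, lowers the barrier, counted from the reactant at its lowest located minimum, by 1.6 kcal/mol. For the other solvent, going from the gas phase to a conductor-like polarizable continuum model of toluene at B3LYP-D3(BJ)/def2-SVP, in electronic energy, moves the barrier, counted from the reactant at its lowest located minimum, by 0.6 kcal/mol, which counts as about the same, and going from the gas phase to the SMD (solvation model based on density) continuum model of toluene at B3LYP-D3(BJ)/def2-SVP, in electronic energy, lowers the barrier, counted from the reactant at its lowest located minimum, by 1.5 kcal/mol.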